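Look at `c1coc(-[c:7]2nc[cH:6][n:1][n:4]2)c1.COB(OC)[C:9]#[CH:3]>>COB(OC)[c:9]1[c:7](-c2ccco2)nc[cH:6][cH:3]1.[N:1]#[N:4]` and ask what sits at the reacting atoms. The first molecule is a six-membered ring with three nitrogens, a triazine. C7 lies between N4 and the unlabelled ring nitrogen, and it carries a furan ring, joined through the furan carbon next to oxygen. C6 carries a hydrogen and stands between N1 and an unlabelled ring carbon. And the alkyne? C9 carries a boron atom with two methoxy groups on it, and C3 carries a hydrogen.

As drawn, from left to right, this step is a Diels-Alder reaction of a triazine or pyridazine with an alkyne in which dinitrogen leaves in the same kinetic step. From the saddle point the path followed at this level leads down to the aromatic ring and dinitrogen and passes the bicyclic adduct's geometry without stopping at a minimum.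

Which bonds change, then? C7 and C6 stand opposite each other in the triazine ring, and these are the two atoms that the alkyne carbons bond to: C7-C9 forms and C6-C3 forms. On the nitrogen side, C7-N4 breaks and N1-C6 breaks. What leaves? N1 and N4, still bonded to each other, go off as dinitrogen, `N#N`. What is new in the other product, `COB(OC)[c:9]1[cH:3][cH:6]cn[c:7]1-c1ccco1`? It holds a pyridine ring, in which C9, bearing the boron group, is bonded to C7, bearing the furan ring, and C3, with its hydrogen, is bonded to C6, with its hydrogen. The triple bond C9-C3 of the alkyne is now a ring bond.

Counted from the separated molecules: electronic energies, gas phase, geometries from B3LYP-D3(BJ)/def2-SVP throughout. At M06-2X/def2-TZVP this step's barrier is 21.1 kcal/mol, at ωB97M-V/def2-TZVP 20.4 kcal/mol: a move by -0.7 kcal/mol. That move has a median of -0.5 kcal/mol in its class (296 steps computed alike) and runs from -1.0 kcal/mol to -0.1 kcal/mol in eight of ten: this step lies inside that span. In the median the class hardly moves, by -0.5 kcal/mol: what matters is the allowance; the ωB97M-V/def2-TZVP barrier of a next step computed alike is estimated from its M06-2X/def2-TZVP barrier by adding the class's median, and 0.5 kcal/mol is the allowance: it held in eight of ten or more of these steps. For this step the sum of 21.1 kcal/mol and the median is 20.6 kcal/mol; the barrier at ωB97M-V/def2-TZVP is 20.4 kcal/mol, 0.2 kcal/mol away, within the allowance; without the median the distance is 0.7 kcal/mol. The 296 steps counted do not include this step.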